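`Cl[C:6]1=[CH:2][CH2:8][CH2:5]1`

The bonds at stake are C8-C5, C8-C2, C6-C5 and C2-C6, in the reaction `Cl[C:6]1=[CH:2][CH2:8][CH2:5]1>>Cl[C:6]([CH:2]=[CH2:8])=[CH2:5]`. As drawn, from left to right, this step is an electrocyclic ring opening of a cyclobutene.

The reactant is a neutral carbocycle of four ring atoms, read around the ring as C6, C2, C8 and C5. Its one double bond is C2-C6, and the other three ring bonds are drawn single. C6 is an alkene carbon that carries the chlorine atom and no hydrogen, and its two ring neighbours are C2 and C5. C2 is the other alkene carbon and bears one hydrogen. C8 and C5 are methylene carbons with two hydrogens each, and the single bond C8-C5 joins them on the side of the ring opposite C2-C6. Chlorine is the one substituent on the ring; every other free valence holds hydrogen.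

C8-C5 breaks, so the ring opens to a chain of four carbons in the sequence C5, C6, C2, C8. C8-C2 rises to a double bond, C6-C5 rises to a double bond, and C2-C6 drops to a single bond. No bond forms between atoms that are unbonded in the reactant. The drawn count of carbon-carbon bonds is one double and three single in the reactant, two double and one single in the product. The product is a diene with terminal methylene groups at C5 and C8 and with chlorine on the inner carbon C6. The carbon-chlorine bond and every carbon-hydrogen bond stand unchanged in the drawing.

Both barriers count from the reactant at its lowest located minimum, at B3LYP-D3(BJ)/def2-SVP in the gas phase, with geometries and harmonic frequencies of that level; in this class one molecule passes through the saddle point. Vibrations keep half a quantum each even at absolute zero: the zero-point energy; its change on the way to the saddle point goes into the barrier. A correction of -1.9 kcal/mol leads from 35.9 kcal/mol in electronic energy to 34.0 kcal/mol with zero-point energy. Four in five of 208 counted reactions of the class show a correction from -2.1 kcal/mol to -1.6 kcal/mol, median -1.8 kcal/mol. Among these reactions a correction of -1.8 kcal/mol brought the electronic barrier to the one with zero-point energy, within a margin of 0.3 kcal/mol, in at least four cases in five. 35.9 kcal/mol less 1.8 kcal/mol leaves 34.1 kcal/mol; computed: 34.0 kcal/mol; the gap, 0.1 kcal/mol, lies inside the margin.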